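How high is the barrier for this hydrogen shift on palladium? The drawing sets out the step: `[Pd:5]([Cl:1])(<-[P:2](c1ccccc1)(c1ccccc1)c1ccccc1)[C@H:4](C(=O)OC)[CH2:3]c1[nH]c(c(c1-c1cc(OC)c(OC)cc1)Br)C(OC(C)C)=O>>[PdH:5]<-1(<-[CH:3](c2[nH]c(c(c2-c2ccc(OC)c(OC)c2)Br)C(=O)OC(C)C)=[CH:4]1C(=O)OC)([Cl:1])<-[P:2](c1ccccc1)(c1ccccc1)c1ccccc1`

What happens here is the loss of a beta hydrogen from a palladium alkyl to the metal. An arrow in the drawing marks a ligand atom that lends electrons to the metal, and neighbouring carbons with arrows are held side-on as one unit. The origin of the energies and geometries is the neural network potential OrbMol v2. At the start Pd5 bears triphenylphosphine and chloride. At the start H3 and C3 are held by Pd5 in an agostic contact, which the drawing leaves out. As drawn, Pd5-H3 forms, and C3-H3 breaks; C3 joins Pd5 as part of the bound alkene. C3 carries a pyrrole ring, which holds a dimethoxyphenyl group, a bromine and an isopropyl ester around its ring, and C4 carries a methyl ester. At the start C4 stands across Pd5 from P2, at the end the former H3 from Cl1, and no rearranged form was calculated.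

The forecast was made blind, from the structures, the kind of step and a remark on the starting form, with no number in view; the forecaster reasoned that the costly approach of the hydrogen to the metal had already been paid, leaving only a short slide of H3 onto Pd5 and a small barrier. It judged the phosphine opposite C4 an uneasy pairing of strong donors that weakened the Pd5-C4 bond and favoured the olefin, and it took chloride, the weak partner, as a suitable neighbour opposite the new hydride. The ester on C4 appeared to pull both ways, giving an enolate-like carbon held firmly to the metal yet also an olefin that accepted electrons back from it well. The electron-rich pyrrole on C3 seemed helpful, stabilising positive charge as the hydrogen left as hydride and conjugating with the new double bond, although its bulk, with the bromine and aryl neighbours, was thought to hinder a tight hold on the olefin a little. Weighing a carbon-hydrogen bond and a metal-alkyl bond against a metal-hydride bond and olefin coordination, the forecaster settled on a low barrier and a mildly uphill product. An uphill step led it to place the saddle point fairly late, with Pd5-H3 almost fully formed and C3-H3 well stretched.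

The calculation opens with the path of the moving hydrogen. At the start C3-H3 is 1.21 Å, at the transition state 1.68 Å. For C3-H3 at the saddle the guess was 1.47 Å, 0.21 Å too short. At the transition state Pd5-H3 is 1.55 Å, at the end 1.53 Å. On Pd5-H3 at the saddle the forecaster gave 1.62 Å, which is 0.07 Å too long. At the saddle point the angle C3-H3-Pd5 is 87°, at the end 72°. The carbon frame and the ligands follow. Pd5-C3 is 2.28 Å at the start and 2.22 Å in the transition structure. Pd5-C4 goes from 2.04 Å at the start to 2.15 Å in the transition structure and to 2.25 Å at the end. C4-C3 is 1.49 Å at the start, 1.41 Å in the transition structure and 1.37 Å at the end. The bound alkene ends with its two groups on opposite sides of the double bond. Pd5-P2 is 2.35 Å at the start, 2.29 Å in the transition structure and 2.26 Å at the end. OrbMol v2 was fitted to ωB97M-V/def2-TZVPD; a small network taught at this level on like steps corrected the electronic energies. Pd5-Cl1 goes from 2.31 Å through 2.36 Å at the saddle to 2.40 Å. The zero is the first minimum, in gas-phase electronic energy. The computation finds a barrier of 4.1 kcal/mol. One initial conformer underlies the barrier. For the barrier the guess stood at 6.0 kcal/mol, 1.9 kcal/mol too high. Counted from the start, the final form is 2.0 kcal/mol higher. On end minus start the forecaster named 3.0 kcal/mol, which is 1.0 kcal/mol too high. In one direction, forward or back, the barrier lies near the method's error. Zero-point energy is not part of the electronic energies, while a hydrogen moves in this step.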